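I look at the drawn structures with the forecaster. The forecaster thought of a shift of the tert-butyl group between two nitrogens coupled to the opening of a three-membered ring.

I read the reactant myself. It is `C[C:1](C)(C)[N:4]1[C:7](=O)[NH:9]1`. N4, C7 and N9 make a ring of three atoms. N4 carries the tert-butyl carbon C1. N9 carries a hydrogen. C7 carries the oxygen. The product is `C[C:1](C)(C)[NH:9][N:4]=[C:7]=O`. There C1 sits on N9, and the ring is gone. I commit to the list of changes. N9-C7 breaks. C1-N4 breaks. C1-N9 forms. The reacting atoms C1, N4, C7 and N9 make a ring of four atoms at the transition state.

Now the forecaster's reasoning. The forecaster argued that opening the small ring should give the step a considerable driving force. It reasoned that a tertiary carbon would tolerate partial positive charge in a bridging arrangement, and it thought that the distance between two bonded nitrogens would be short for a migrating group. The forecaster judged that the shift would all the same cost something, since the migrating carbon should sit in a bridge with two long partial bonds to nitrogen. It expected the lone pair on N9 to need reorganising as well. The forecaster concluded that the barrier should be surmountable thermally. For the geometry it expected C1-N4 to be stretched beyond a normal single bond. It expected N9-C7 to be elongated too, since the forecaster pictured the ring bond loosening along with the shift. The forecaster argued that the release of energy would speak against a late transition state, and it reasoned that breaking two bonds would speak against an early one. Its call was central.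

Now the saddle point itself. I ask about distances. The calculation gives 1.47 Å for N9-C7 and 2.48 Å for C1-N4 and 2.43 Å for C1-N9 at the transition state. I need a convention for what follows: charges are IAO charges and bond orders are Wiberg bond orders in the IAO basis, at B3LYP-D3(BJ)/def2-SVP on the data set's geometries. The calculation gives a bond order of 0.84 for N9-C7 at the transition state and a bond order of 0.15 for C1-N4. The new bond comes with a bond order of 0.15 for C1-N9. The calculation also gives a bond order of 1.40 for N4-C7. On how far each has come: C1-N4 has made 85% of its change in bond order, and N9-C7 has made 17% of its change in bond order. For the new bond, C1-N9 has made 13% of its change in bond order. The calculation also gives an overall figure: on average the three forming and breaking bonds stand at 38% of their change in bond order. I check the migrating carbon for charge. The calculation gives 0.36 e on C1, between -0.45 e on N4 and -0.47 e on N9.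

Geometry is done. I turn to energies and fix the convention: barriers are counted from the reactant as the data set optimised it on its own; unless something else is named they are given in electronic energy, in the gas phase, at B3LYP-D3/TZVP. The RGD1 data set reports no path followed from this saddle point at a DFT level; it assigned the saddle point to this reaction with a trained classifier; the energies, at B3LYP-D3/TZVP, are the set's own, and the bond orders and charges are ours, at B3LYP-D3(BJ)/def2-SVP on the set's geometries. The data set lists this step in the opposite direction: the side told here as the reactant is the one that it lists as the product, and the barrier told here is counted from the data set's own energies of the saddle point and of that side. How high is the climb? The calculation gives a barrier of 64.2 kcal/mol in electronic energy at B3LYP-D3/TZVP in the gas phase (above the reactant as the data set optimised it on its own). What separates the two sides? The calculation gives a reaction energy in electronic energy at B3LYP-D3/TZVP in the gas phase (between the molecules of the two sides, each as the data set optimised it on its own) that comes to -21.8 kcal/mol. The way back then has a reverse barrier of 86.0 kcal/mol in electronic energy at B3LYP-D3/TZVP in the gas phase (above the product as the data set optimised it on its own).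

I go through the verdicts one at a time. On the ring bond: the blind forecast of 1.85 Å for N9-C7 at the transition state was 0.38 Å too long. On the bond that the tert-butyl carbon gives up: the forecast of 1.95 Å for C1-N4 was 0.53 Å too short. On the look of the transition state: the blind forecast that the transition state would be central does not hold: the saddle point is early. On the height: the blind forecast of 35.0 kcal/mol for the barrier in electronic energy at B3LYP-D3/TZVP in the gas phase (above the reactant as the data set optimised it on its own) was 29.2 kcal/mol too low.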